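In `Fc1ccc([C:3]#[N+:5][O-:9])cc1.C[C:1]#[C:7]CO>>C[c:1]1[o:9][n:5][c:3](-c2ccc(F)cc2)[c:7]1CO` a para-fluorophenyl ring sits on C3, a methyl group on C1 and a hydroxymethyl group on C7. As drawn, from left to right, this step is a 1,3-dipolar cycloaddition of a nitrile oxide to an alkyne. The nitrile oxide `[O-:9][N+:5]#[C:3]c1ccc(F)cc1` holds the chain C3, N5, O9: C3 is triple-bonded to N5, N5 carries a formal plus charge, and O9, at the end of the chain, carries a formal minus charge. The ring on C3 has its fluorine para to C3. The alkyne `C[C:1]#[C:7]CO` is an internal one, with the triple bond C7-C1; the methylene on C7 carries a free hydroxyl group. The product `C[c:1]1[o:9][n:5][c:3](-c2ccc(F)cc2)[c:7]1CO` is one neutral molecule, an isoxazole, with a five-membered ring built from C1, O9, N5, C3 and C7. All the atoms of the two reactants end up in it. Two bonds form: C3-C7 joins the nitrile oxide carbon to the alkyne carbon with the hydroxymethyl group, and O9-C1 joins the oxygen to the alkyne carbon with the methyl group. Of the two ways the alkyne ends can pair with C3 and O9, the drawing shows this one. No pair of bonded atoms comes apart as drawn. What is gone is one bond out of each triple bond: C3-N5 and C7-C1 are drawn as double bonds in the product. The formal charges on N5 and O9 are gone too. The new ring has N5 bonded to O9 and no hydrogen on any ring carbon. The geometries come from B3LYP-D3(BJ)/def2-SVP and stay the same at both levels; a reaction energy is the difference between the separate, relaxed molecules of the two sides; the energies are electronic, in the gas phase. From B3LYP-D3(BJ)/def2-SVP to B3LYP-D3(BJ)/def2-TZVP this step's reaction energy goes from -83.2 kcal/mol to -75.8 kcal/mol: a shift of +7.4 kcal/mol. Over 231 counted steps of this class, the shift has a median of +6.5 kcal/mol, eight of ten from +5.4 kcal/mol to +7.7 kcal/mol; among those counted, this step lies inside that span. With a further step of this class in hand, the class's rule gives that step's reaction energy at B3LYP-D3(BJ)/def2-TZVP as the one at B3LYP-D3(BJ)/def2-SVP plus 6.5 kcal/mol, with a margin of 1.2 kcal/mol, that span's farthest reach from its median; what the margin covers is the shift's spread among the counted steps, not the error of either level. On this step: -83.2 kcal/mol plus 6.5 kcal/mol gives -76.7 kcal/mol, where B3LYP-D3(BJ)/def2-TZVP gives -75.8 kcal/mol; the two values lie 0.9 kcal/mol apart, inside the margin.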